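`[Pd+:1]<-1<-2(<-[P:5](CCC[P:3]2(C)C)(C)C)([c:2]2cc(Cl)c(cc2F)-c2oc(-c3c(Cl)cc(c(c3)F)Cl)nn2)<-[CH2:4]=[CH:6]1C(=O)OC`

Same on both sides of the step: Pd1, the phosphorus atoms P3 and P5, the methyl ester on C6, and the aryl ring at C2 with its ring fluorine, its chlorine and the oxadiazole that links it to a second halogenated aryl ring. The carbon chain between P3 and P5 completes a six-membered ring with Pd1.

Here is the step: `[Pd+:1]<-1<-2(<-[P:5](CCC[P:3]2(C)C)(C)C)([c:2]2cc(Cl)c(cc2F)-c2oc(-c3c(Cl)cc(c(c3)F)Cl)nn2)<-[CH2:4]=[CH:6]1C(=O)OC>>[Pd+:1]<-1<-2([C@@H:6]([CH2:4][c:2]13cc(Cl)c(-c1nnc(o1)-c1c(Cl)cc(Cl)c(F)c1)cc3F)C(=O)OC)<-[P:5](CCC[P:3]2(C)C)(C)C`

The step is the shift of an aryl carbon from cationic palladium to a bound alkene. As drawn, C2-C4 forms, Pd1-C4 breaks and Pd1-C2 loosens. The neural network potential OrbMol v2 gave both energies and geometries. In the starting complex Pd1 bears bis(dimethylphosphino)propane. Read the start off the drawing: Pd1 holds P3, P5, the aryl carbon C2 and the alkene carbons C4 and C6. In the end drawing Pd1 holds P3, P5, C6 and the ipso carbon C2, and a methylene, C4, links C6 to the aryl ring. This is a single step of the cycle, from a complex treated as formed. The alkene starts near the plane of the other ligands, so no turn from an upright form is in the barrier. On Pd1, C2 lies opposite P3 at the start and C6 opposite P5 at the end; forms with the ligands rearranged were not examined. At the end C2 still fills a site on Pd1, and the drawing gives this looser hold as an arrow.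

The forecaster was given the drawing, the kind of step, the method and a note on the starting form, but no number. The forecaster read the small, strongly donating chelate as leaving the cation electron-rich for palladium yet still electrophilic, and it gave the methyl groups on phosphorus little part in the barrier. It took acrylate as a poor donor, only modestly held, which pulled the barrier down a little, and it counted P3 as a strong donor that weakened Pd1-C2 and helped the shift. Against that it set the electron-poor aryl, with its fluorine, its chlorine and its oxadiazole, which it thought less eager to move than a simple phenyl. It saw the aryl heading for the unsubstituted end, C4, which left palladium on the ester-bearing C6, the electronically favourable sense, and it settled on a moderate barrier. It weighed a carbon-carbon pi bond traded for a sigma bond, with only a weak ipso contact filling the vacated site, and it judged the step exothermic, though less so than a full carbonyl chelate would make it. For the saddle point it pictured a cyclic arrangement with the aryl bridged between metal and carbon, which kept Pd1-C2 only slightly stretched.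

Now the calculation. Start with the bond being made. In the starting form C2-C4 is 2.72 Å, at the top of the barrier 2.04 Å, in the final form 1.52 Å. On C2-C4 at the transition state the forecaster said 2.02 Å, which is 0.02 Å too short. The aryl's hold on the metal comes next. Pd1-C2 moves from 2.06 Å in the starting form to 2.14 Å at the top of the barrier. The forecast of 2.12 Å for Pd1-C2 at the transition state lay 0.02 Å too short. What does the alkene do on the metal? In the starting form Pd1-C4 is 2.40 Å, at the top of the barrier 2.36 Å, in the final form 2.78 Å. Pd1-C6 goes from 2.14 Å at the top of the barrier to 2.09 Å in the final form. And its own bond? At the top of the barrier C6-C4 stands at 1.42 Å; it is 1.35 Å in the starting form and 1.52 Å in the final form. How do the phosphorus atoms respond? Pd1-P3 moves from 2.37 Å through 2.29 Å at the top of the barrier to 2.24 Å. In the starting form Pd1-P5 is 2.28 Å, at the top of the barrier 2.32 Å, in the final form 2.40 Å. The last geometry note is one angle. The angle C2-Pd1-C6 runs from 103° in the starting form to 89° at the top of the barrier.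

On to the energies. OrbMol v2 was fitted to ωB97M-V/def2-TZVPD, and a small network trained at that level on similar steps corrected its electronic energies. The complex carries one positive charge overall, with no counterion. Energies are gas-phase electronic energy, measured from the first minimum. The step passes through a saddle point 8.4 kcal/mol above the start. One starting conformer lies behind the barrier. On the barrier the forecaster named 14.0 kcal/mol, which is 5.6 kcal/mol too high. The end lies 18.6 kcal/mol below the start, which leaves a barrier of 27.0 kcal/mol for the way back. The guess of -14.0 kcal/mol for the end minus the start came out 4.6 kcal/mol too high.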